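`CC(C)(C)[C:9]1=[CH:4][C@H:7](C)[S:6](=O)(=O)[CH2:5]1`

Reading the groups off the drawing: a tert-butyl group sits on C9, a methyl group and one hydrogen sit on C7, two hydrogens sit on C5, and S6 carries two oxygens. The reaction as drawn: `CC(C)(C)[C:9]1=[CH:4][C@H:7](C)[S:6](=O)(=O)[CH2:5]1>>CC(C)(C)[C:9](/[CH:4]=[CH:7]/C)=[CH2:5].O=[S:6]=O`. As drawn, from left to right, this step is a cheletropic loss of sulfur dioxide from a 3-sulfolene to a diene. The left side is one molecule, `C[C@H:7]1[CH:4]=[C:9](C(C)(C)C)[CH2:5][S:6]1(=O)=O`, a cyclic sulfone with a five-membered ring. Going round it: C9 is double-bonded to C4, C4 is bonded to C7, C7 to S6, S6 to C5, and C5 back to C9. C7 is a stereocentre on this side. The right side is two molecules: the open-chain diene `[CH2:5]=[C:9](/[CH:4]=[CH:7]/C)C(C)(C)C` and sulfur dioxide, `O=[S:6]=O`. Gone on the product side are C7-S6 and C5-S6, and S6 ends up bonded to its two oxygens alone. No pair of atoms gets a bond it lacked on the left. New on the product side are two double bonds: C7-C4 rises to a double bond and C9-C5 rises to a double bond, while C4-C9 drops to a single bond. The chain of the diene runs C5, C9, C4, C7, then the methyl group, and the C7-C4 double bond is drawn trans. Only the level of the energy changes: the geometries are those of B3LYP-D3(BJ)/def2-SVP; electronic energies in the gas phase are used throughout; a reaction energy is the difference between the separate, relaxed molecules of the two sides. This step's reaction energy is 21.2 kcal/mol at M06-2X/def2-TZVP and 21.6 kcal/mol at ωB97M-V/def2-TZVP: a shift of +0.4 kcal/mol. In this class, with 493 steps counted, the median shift is +0.8 kcal/mol and eight of ten fall between +0.4 kcal/mol and +1.5 kcal/mol; among those counted, this step lies at the lower end of that span. On a further step of the class, its reaction energy at M06-2X/def2-TZVP plus 0.8 kcal/mol stands for the one at ωB97M-V/def2-TZVP, give or take 0.7 kcal/mol, that span's farthest reach from its median; it is the shift's spread that the margin measures: how near either level comes to the true value is another matter. Applied to this step, the rule turns 21.2 kcal/mol into 22.0 kcal/mol (plus 0.8 kcal/mol); the calculation at ωB97M-V/def2-TZVP has 21.6 kcal/mol; 0.4 kcal/mol apart, inside the margin.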